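Look at the drawing with me, and watch the labelled atoms: `[CH:8]#[C:6][C@@](NC(=O)c1sc(nc1-c1ccc(OC)c(c1)OC)C)(C)CC.c1cc(C[N:5]=[N+:4]=[N-:3])ccc1F>>C(=O)(N[C@@]([c:6]1[n:5](Cc2ccc(F)cc2)[n:4][n:3][cH:8]1)(CC)C)c1sc(nc1-c1ccc(OC)c(c1)OC)C`. The substrate is drawn on the left and the fluorobenzyl azide on the right. What sits on the reacting atoms? C8 bears one hydrogen. Its neighbour C6 is joined to a carbon that carries a methyl group, an ethyl group and an amide nitrogen. N3 is the terminal azide nitrogen and bears no group, and N5 carries the fluorobenzyl group. So which bonds must form? C8-N3 forms and C6-N5 forms. The product shows a five-membered ring of two carbons and three nitrogens.

In kind, the step is a cycloaddition of an azide to a terminal alkyne that gives the 1,5-triazole.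

What can you reason out from these structures? The forecaster was given the structures, the changing bonds, the method and the questions, but no number. The forecaster reasoned that both partners had to bend, and that orbital interaction should repay this cost only in part. The forecaster judged the meeting of C6 and N5 to be the worst pairing. That pairing of two branched ends should raise the barrier. Attraction between the partners would be partly lost at the saddle point, and that should push the barrier up too. The forecaster expected the bond from C8 to the exposed N3 to be the shorter of the two at the transition state. The C6-N5 bond should be the longer, because repulsion would hold those two centres apart. Both energies and geometries are those of OrbMol v2, which is a neural network potential. The potential approximates ωB97M-V with def2-TZVPD. A small network trained on similar steps at the potential's target DFT level corrected both geometries and energies.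

Now turn to the transition state. How long are the two forming bonds? The computed structure has C8-N3 at 2.04 Å and C6-N5 at 2.26 Å at the transition state. The guess of 1.98 Å for C8-N3 ended up 0.06 Å too short. The guess of 2.25 Å for C6-N5 lay 0.01 Å too short.

Wiberg bond orders and charges are those of GFN2-xTB. How far have the bonds changed at the transition state, then? The two new contacts show a bond order of 0.33 for C8-N3 at the saddle point and a bond order of 0.22 for C6-N5. Inside the partners, you find a bond order of 2.56 for C8-C6, a bond order of 1.48 for N5-N4 and a bond order of 2.02 for N4-N3. Which partner gives up charge? The substrate has given up electron density at the saddle point, and the fluorobenzyl azide has taken up electron density at the saddle point.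

Now you can ask about energies. The zero is the complex of both partners, in gas-phase electronic energy. How high is the step? The calculation returns a barrier of 26.4 kcal/mol. The blind forecast of 24.0 kcal/mol for the barrier ended up 2.4 kcal/mol too low. And where does the step finish? On the product side you reach an energy of reaction of -66.9 kcal/mol between the path's two minima. Only one starting arrangement and conformer of the partners was followed.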